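In `CO[C:7](=[CH2:6])/[CH:8]=[CH:3]/C.N#C[C:2]#[C:9]C#N>>CO[C:7]1=[CH:8][C@H:3](C)[C:9](C#N)=[C:2](C#N)[CH2:6]1`, a methoxy group sits on C7, next to the methylene end C6, and a methyl group sits on C3, at the far end of the diene. Each of the alkyne carbons C2 and C9 carries a cyano group. As drawn, from left to right, this step is a Diels-Alder reaction with an alkyne as the dienophile. Two bonds form, C6-C2 and C3-C9, and the drawn product has a new ring of six atoms. C7-C8 rises to a double bond. C6-C7 drops to a single bond, C8-C3 drops to a single bond, and C2-C9 drops from a triple to a double bond.

From these structures, the forecaster reasoned that the methoxy group would raise the highest occupied orbital of the diene and that the two cyano groups would lower the lowest unoccupied orbital of the alkyne. A narrow frontier gap should then stabilise the transition state, and charge transfer from diene to alkyne should keep the barrier down. The forecaster judged that the methyl group on C3 would add a slight cost. The forecaster reasoned that trading a pi bond of the diene and a pi bond of the alkyne for two sigma bonds would make the step strongly exothermic.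

How high is the climb? Energies are given in electronic energy at ωB97M-V/def2-TZVP//B3LYP-D3(BJ)/def2-SVP in the gas phase and a barrier is counted from the separated molecules, unless something else is named. The calculation places the saddle point at a 13.6 kcal/mol barrier at ωB97M-V/def2-TZVP//B3LYP-D3(BJ)/def2-SVP in the gas phase, in electronic energy, above the separated molecules. The blind forecast of 14.0 kcal/mol for the barrier in electronic energy above the separated molecules at ωB97M-V/def2-TZVP//B3LYP-D3(BJ)/def2-SVP in the gas phase proved 0.4 kcal/mol too high, which counts as a hit.

From where is that climb counted? The two partners also form a complex, and this minimum is a starting point of its own. Counting from it yields a 16.8 kcal/mol barrier at ωB97M-V/def2-TZVP//B3LYP-D3(BJ)/def2-SVP in the gas phase, in electronic energy, above the complex of the two partners. The distance between the two zeros can also be stated for the method that supplied the geometries. Counted from the complex of the two partners the barrier in electronic energy at B3LYP-D3(BJ)/def2-SVP in the gas phase is 5.2 kcal/mol higher than counted from the separated molecules. The depth of the complex is no sharp number here: in a double-zeta basis close partners borrow each other's basis functions, and that lowers both the complex and the transition state by a few kcal/mol against the separated molecules.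

The next question concerns the method applied to those same structures. On the geometries optimised at B3LYP-D3(BJ)/def2-SVP, the saddle point's and those of the minima on both sides, the barrier in electronic energy above the separated molecules in the gas phase comes to 6.1 kcal/mol at B3LYP-D3(BJ)/def2-SVP, 10.2 kcal/mol at M06-2X/6-31G(d), 5.9 kcal/mol at PBE0-D3(BJ)/def2-TZVP, 9.8 kcal/mol at ωB97X-D/def2-SVP and 13.6 kcal/mol at ωB97M-V/def2-TZVP. Measured against the first of these values, in electronic energy in the gas phase, the change from B3LYP-D3(BJ)/def2-SVP to M06-2X/6-31G(d)//B3LYP-D3(BJ)/def2-SVP raises the barrier, counted from the separated molecules, by 4.1 kcal/mol. Likewise, in electronic energy in the gas phase, the change from B3LYP-D3(BJ)/def2-SVP to ωB97X-D/def2-SVP//B3LYP-D3(BJ)/def2-SVP raises the barrier, counted from the separated molecules, by 3.7 kcal/mol. In the third comparison, in electronic energy in the gas phase, the change from B3LYP-D3(BJ)/def2-SVP to PBE0-D3(BJ)/def2-TZVP//B3LYP-D3(BJ)/def2-SVP moves the barrier, counted from the separated molecules, by 0.2 kcal/mol: the two values count as about the same.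

Continuum solvent models come last, with two models for each of two solvents. Going from the gas phase to a conductor-like polarizable continuum model of toluene at B3LYP-D3(BJ)/def2-SVP, in electronic energy, lowers the barrier, counted from the separated molecules, by 1.9 kcal/mol, and going from the gas phase to the SMD (solvation model based on density) continuum model of toluene at B3LYP-D3(BJ)/def2-SVP, in electronic energy, lowers the barrier, counted from the separated molecules, by 1.3 kcal/mol. For the second solvent, going from the gas phase to a conductor-like polarizable continuum model of acetonitrile at B3LYP-D3(BJ)/def2-SVP, in electronic energy, lowers the barrier, counted from the separated molecules, by 3.6 kcal/mol, and going from the gas phase to the SMD (solvation model based on density) continuum model of acetonitrile at B3LYP-D3(BJ)/def2-SVP, in electronic energy, lowers the barrier, counted from the separated molecules, by 4.0 kcal/mol.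

Where does the step lead? The path ends with a -62.6 kcal/mol reaction energy at ωB97M-V/def2-TZVP//B3LYP-D3(BJ)/def2-SVP in the gas phase, in electronic energy, between the minima at the two ends of the path. The optimisation itself gives a -55.8 kcal/mol reaction energy at B3LYP-D3(BJ)/def2-SVP in the gas phase, in electronic energy, between the minima at the two ends of the path. The calculation also yields a -70.4 kcal/mol reaction energy at ωB97M-V/def2-TZVP//B3LYP-D3(BJ)/def2-SVP in the gas phase, in electronic energy, between the separate, relaxed molecules of the two sides. The blind forecast of -46.0 kcal/mol for the reaction energy in electronic energy between the separate, relaxed molecules of the two sides at ωB97M-V/def2-TZVP//B3LYP-D3(BJ)/def2-SVP in the gas phase proved 24.4 kcal/mol too high.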